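In `CO/[CH:10]=[CH:7]/C=O` the two alkene carbons each carry one group and one hydrogen: C10 bears a methoxy group through its oxygen, and C7 bears a formyl group through the carbonyl carbon. As drawn, the methoxy and formyl groups stand trans across the C10-C7 double bond. The partner `C[C:6](=[O:1])[O:5][OH:9]` is peracetic acid: a methyl group sits on the carbonyl carbon C6, which holds O1 by a double bond and O5 by a single bond. O5 is linked to O9, and O9 carries H9. With all reacting heavy atoms labelled, the step reads `CO/[CH:10]=[CH:7]/C=O.C[C:6](=[O:1])[O:5][OH:9]>>CO[C@@H:10]1[C@@H:7](C=O)[O:9]1.C[C:6]([OH:1])=[O:5]`. The step drawn here, read from left to right, is an epoxidation of an alkene by a peracid (the Prilezhaev reaction).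

Two molecules stand on the right of the arrow. The product `CO[C@@H:10]1[C@@H:7](C=O)[O:9]1` is an epoxide, a three-membered ring of two carbons and one oxygen. The other product, `C[C:6]([OH:1])=[O:5]`, is acetic acid. Reading the labels across the arrow, O9 passes from the peracid to the alkene, and H9 passes from O9 to O1. Three bonds form: C10-O9, C7-O9 and H9-O1. Two bonds break: O9-H9 and O9-O5. C10-C7 drops to a single bond. O5-C6 rises to a double bond, and C6-O1 drops to a single bond. O9 ends bonded to both alkene carbons and to no hydrogen. O1, the carbonyl oxygen of the peracid, ends as the hydroxyl oxygen of the acid, and O5, the oxygen that was linked to O9, ends as the carbonyl oxygen of the acid. The methyl group stays on C6. The methoxy group stays on C10 and the formyl group on C7, and each of these two carbons keeps its hydrogen. In the epoxide, C10 therefore bears two oxygens, O9 and the methoxy oxygen, whereas C7 bears O9 alone, with the carbonyl carbon of the formyl group as its neighbour.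

How far a bond has come means the share that it has made of its change in Wiberg bond order between the path's two ends; energies are electronic, at B3LYP-D3(BJ)/def2-SVP, in the gas phase, counted from the complex of the two partners. The step has a barrier of 21.5 kcal/mol and a reaction energy of -45.8 kcal/mol. The saddle point has C10-O9 at 2.38 Å (bond order 0.14), C7-O9 at 1.88 Å (bond order 0.43), H9-O1 at 1.57 Å (bond order 0.18), O9-H9 at 1.02 Å (bond order 0.69) and O9-O5 at 1.92 Å (bond order 0.43). The 120 steps of its class, computed alike, have a median of 28% for how far the several forming and breaking bonds have come at the saddle point, and eight of ten lie between 23% and 32%; here it is 29% on the mean: this step lies inside that span. Of these steps the half with a reaction energy of -52.6 kcal/mol or under has its saddle points at a median of 27%, the other half at 29%: in this class the bonds have come less far at the saddle points of the more downhill steps; this step is of the less downhill half. Beside two other classes computed alike, from the most downhill on, each with its median reaction energy and the median of how far the bonds have come at its saddle points: this step's class, 120 steps: -52.6 kcal/mol, 28%; a Claisen-type [3,3]-sigmatropic rearrangement of an allyl vinyl or allyl aryl ether, sulfide or amine, 2,117 steps: -16.3 kcal/mol, 44%; an ester pyrolysis (syn elimination of an acid from a carboxylic or carbonic ester), 54 steps: +9.6 kcal/mol, 53%. A next step of this step's class has 5 points to allow for around the class's median: eight of ten or more of its steps keep within that; less far the more downhill that next step is.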